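`[H]/N=[CH:9]\[C:1](O)=[CH:3]/[N:8](C)O`

How far is the barrier of this step corrected, and what margin do I keep on a further one?

Start with the ring of four reacting atoms at the saddle point, C1, C3, N8 and C9, where the bonds change in this reaction: `[H]/N=[CH:9]\[C:1](O)=[CH:3]/[N:8](C)O>>[H]/N=[CH:9]\[N:8](C)O.O[C:1]#[CH:3]`. A carbon-nitrogen bond forms, a carbon-carbon bond breaks, a carbon-nitrogen bond breaks and a carbon-carbon double bond becomes a triple bond: this pattern the step shares with the other members of its class, steps that start from one molecule, all from a public data set, all recomputed at one level. For the class it counts which bonds change and which of them share an atom, nothing else in the molecule; no member has more than 10 non-hydrogen atoms.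

The reactant is one open chain that runs from the imine nitrogen through C9, C1 and C3 to N8. C9 is the imine carbon: it carries one hydrogen and the double bond to that nitrogen, which bears a hydrogen of its own. C1 and C3 are the two alkene carbons, joined by the double bond; C1 carries a hydroxyl group and C3 carries one hydrogen. N8 carries a methyl group and a hydroxyl group, and its third single bond goes to C3. Every atom is neutral as drawn.

In the step, N8-C9 forms, C1-C9 breaks and N8-C3 breaks, which cuts the chain into two molecules. C1-C3 rises to a triple bond. One product is a small amidine: C9 now bears N8 beside the imine nitrogen. The other is hydroxyethyne, with the hydroxyl group on C1 and the hydrogen on C3 at the two ends of the triple bond.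

Both barriers count from the minimum at the reactant end of the path, at B3LYP-D3(BJ)/def2-SVP in the gas phase, with geometries and harmonic frequencies of that level; in this class one molecule passes through the saddle point. The zero-point energy is the vibrational energy left at absolute zero; the saddle point's share less the starting point's is added to the electronic barrier. -2.6 kcal/mol: that is the correction of this step, whose barrier is 84.9 kcal/mol in electronic energy and 82.3 kcal/mol with zero-point energy. Over 50 counted steps of the class: a median correction of -2.8 kcal/mol, -3.8 kcal/mol to -2.2 kcal/mol for four in five; this step's correction lies inside that range. Taking 2.8 kcal/mol off the electronic barrier of each of these steps gave the one with zero-point energy to within 1.0 kcal/mol in at least four cases in five: the margin to keep. What the median correction gives here, 82.1 kcal/mol, misses the computed 82.3 kcal/mol by 0.2 kcal/mol: inside the margin.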